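Reading the groups off `CC(C)[C@@H]1[C@@H]([N+](=O)[O-])[C@H:6]2[CH:2]=[CH:7][C@@H:3]1[C:4](=O)[O:1]2>>O=[C:4]=[O:1].CC(C)[C@@H]1[C@@H]([N+](=O)[O-])[CH:6]=[CH:2][CH:7]=[CH:3]1`: C3 carries one hydrogen and sits next to a ring carbon with an isopropyl group, and C6 carries one hydrogen and sits next to a ring carbon with a nitro group. Those two substituted carbons are bonded to each other, which gives one link between C3 and C6. The second link runs through C7 and C2, the pair that shares the double bond of the reactant. The third is the ester unit: C4 is bonded to C3 and bears the carbonyl oxygen, and O1 joins C4 to C6. Note to self: the nitro group has its formal plus on nitrogen and its formal minus on one oxygen, and the molecule is neutral overall.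

Two bonds break, C3-C4 and C6-O1, and the ester unit leaves as carbon dioxide, with O1-C4 rising to a double bond. C4 now bears two double-bonded oxygens. In the carbon ring, C3-C7 and C2-C6 each rise to a double bond, and C7-C2 drops to a single bond. C3 and C6 each keep their hydrogen and now bear a ring double bond. The other product is a six-membered all-carbon ring with two double bonds, a cyclohexadiene.

As drawn, this reaction is a retro-Diels-Alder loss of carbon dioxide from the bicyclic adduct of a 2-pyrone and an alkene; a card (the numbers of one class's reactions, counted together) of that class is counted over 30 such reactions that we have computed ourselves; these reactions all start from the adduct of 2-pyrone, methyl 2-pyrone-3-carboxylate or methyl 2-pyrone-5-carboxylate, and an alkene that bears two or three groups on its double bond. Energies are electronic energies at ωB97M-V/def2-TZVP//B3LYP-D3(BJ)/def2-SVP in the gas phase; a barrier counts from the minimum at the reactant end of the path. From 37.2 kcal/mol to 40.1 kcal/mol run the middle eight tenths of the card's barriers; the median of all is 38.5 kcal/mol. Estimating each member by the median of all the others gives a mean absolute error of 1.2 kcal/mol, and 93% of the members come out within two kcal/mol. Without this reaction in the count the card's median, its estimate, is 38.4 kcal/mol. For this reaction the calculation gives a barrier of 39.3 kcal/mol. Against the card's middle eight tenths this barrier lies inside the span. By 0.9 kcal/mol the estimate is too low: a miss smaller than the card's mean error, 1.2 kcal/mol. At the saddle point, for C3-C4 the card's middle eight tenths run from 1.77 Å to 1.85 Å, the card's estimate is 1.81 Å, the calculated length 1.77 Å; for C6-O1 the card's middle eight tenths run from 2.11 Å to 2.23 Å, the card's estimate is 2.17 Å, the calculated length 2.17 Å.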